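`C[CH:3]=[C:7](O)O.C/[CH:8]=[N:9]/N`

Two hydroxyl groups sit on C7 and one methyl group on C3 of the alkene, and a methyl group on C8 and an amino group on N9 of the hydrazone, in the reaction as drawn: `C[CH:3]=[C:7](O)O.C/[CH:8]=[N:9]/N>>C[CH:3]1[C:7](O)(O)[N:9](N)[CH:8]1C`. In this step a carbon-carbon bond forms, a carbon-nitrogen bond forms, a carbon-carbon double bond becomes a single bond and a carbon-nitrogen double bond becomes a single bond; the steps of its class, steps that start from two molecules, taken from a public data set and computed anew, all share this pattern of bonds between the same elements. In the steps of one class the same bonds change and the same ones share an atom; the members have at most 10 non-hydrogen atoms. One molecule is an alkene in which C7, the carbon with the two hydroxyl groups, is doubly bonded to C3, a carbon that bears one hydrogen beside its methyl group. The other is the hydrazone of acetaldehyde: C8 bears one hydrogen beside its methyl group and is doubly bonded to N9, and N9 carries the amino group. The new bond C8-C3 forms between the two carbons that carry methyl groups. The new bond N9-C7 forms between the nitrogen with the amino group and the carbon with the hydroxyl groups. C7-C3 drops to a single bond, and C8-N9 drops to a single bond. The product is an azetidine, a saturated ring of four atoms with one nitrogen. In it C7 bears two hydroxyl groups and is bonded to C3 and N9; N9 bears the amino group; C3 and C8 are bonded to each other, and each bears a methyl group and a hydrogen. Geometries from B3LYP-D3(BJ)/def2-SVP; on them electronic energies in the gas phase, barriers from the separated molecules. -2.1 kcal/mol: by so much this step's barrier moves from M06-2X/def2-TZVP, 54.9 kcal/mol, to ωB97M-V/def2-TZVP, 52.8 kcal/mol. For that change the class's median is -1.0 kcal/mol over 85 steps computed alike; eight of ten lie between -2.0 kcal/mol and -0.4 kcal/mol; this step lies under the lower end of that span. Take the barrier at M06-2X/def2-TZVP of a next step computed alike and add the median of its class; the barrier at ωB97M-V/def2-TZVP should lie within 1.0 kcal/mol of that: in the class itself that held for eight of ten or more of the steps. This step's own barriers, 54.9 kcal/mol at M06-2X/def2-TZVP and 52.8 kcal/mol at ωB97M-V/def2-TZVP, differ by 2.1 kcal/mol; once the median is added the distance is 1.1 kcal/mol (the sum: 53.9 kcal/mol): outside the allowance. This step belongs to the 85 steps counted.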